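A: Take `C[C:6](=O)[O:5]/[CH:2]=[CH:8]\[C:3](c1ccoc1)=[O:1]>>C[C:6](=O)[O:1]/[C:3](c1ccoc1)=[CH:8]\[CH:2]=[O:5]`: O1-C6 has to form and O5-C6 has to break.

B: So C6 changes partner, from O5 to O1?

A: As drawn, from left to right, this step is a 1,5-shift of an acyl group between the two oxygens of an enol ester of a 1,3-dicarbonyl compound.

B: And the bonds on the chain between those two oxygens?

A: C3-C8 rises to a double bond and C2-O5 rises to a double bond. O1-C3 drops to a single bond and C8-C2 drops to a single bond. The ring on C3 stands in both drawings with its five atoms.

B: Which structures carry the energies?

A: The saddle point and the minima on both sides were optimised at B3LYP-D3(BJ)/def2-SVP, and every other level is a single point on those structures.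

B: Then what is open: how high is the barrier at each level, what is the reaction energy at each, and how far does each barrier stand from the number at the geometry's own level?

A: Energies are given in electronic energy at B3LYP-D3(BJ)/def2-SVP in the gas phase and a barrier is counted from the reactant at its lowest located minimum, unless something else is named. Keeping the structures of the saddle point and of the minima on both sides as B3LYP-D3(BJ)/def2-SVP gave them, the barrier in electronic energy above the reactant at its lowest located minimum in the gas phase is 13.3 kcal/mol at B3LYP-D3(BJ)/def2-SVP, 17.9 kcal/mol at M06-2X/6-31G(d), 15.0 kcal/mol at PBE0-D3(BJ)/def2-TZVP, 17.0 kcal/mol at ωB97X-D/6-311+G(d,p), 16.6 kcal/mol at ωB97X-D/def2-SVP and 17.8 kcal/mol at ωB97X-D/def2-TZVP.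

B: Now the reaction energies, beginning with the geometry's own level.

A: The step comes with a reaction energy of 0.7 kcal/mol in electronic energy between the reactant and the product, each at its lowest located minimum at B3LYP-D3(BJ)/def2-SVP in the gas phase.

B: The next two levels?

A: The calculation assigns the step a reaction energy of 1.7 kcal/mol in electronic energy between the reactant and the product, each at its lowest located minimum at M06-2X/6-31G(d)//B3LYP-D3(BJ)/def2-SVP in the gas phase. Beside it stands a reaction energy of 2.6 kcal/mol in electronic energy between the reactant and the product, each at its lowest located minimum at PBE0-D3(BJ)/def2-TZVP//B3LYP-D3(BJ)/def2-SVP in the gas phase.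

B: And the remaining three, in the same order as the barriers?

A: One carries a reaction energy of 2.4 kcal/mol in electronic energy between the reactant and the product, each at its lowest located minimum at ωB97X-D/6-311+G(d,p)//B3LYP-D3(BJ)/def2-SVP in the gas phase. The second carries a reaction energy of 1.8 kcal/mol in electronic energy between the reactant and the product, each at its lowest located minimum at ωB97X-D/def2-SVP//B3LYP-D3(BJ)/def2-SVP in the gas phase. The third carries a reaction energy of 3.0 kcal/mol in electronic energy between the reactant and the product, each at its lowest located minimum at ωB97X-D/def2-TZVP//B3LYP-D3(BJ)/def2-SVP in the gas phase.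

B: Back to the barriers: how far from the geometry's own level does each one stand?

A: Take the levels in the same order. From B3LYP-D3(BJ)/def2-SVP to M06-2X/6-31G(d)//B3LYP-D3(BJ)/def2-SVP the barrier, counted from the reactant at its lowest located minimum, rises by 4.6 kcal/mol; both barriers are in electronic energy in the gas phase.

B: The next one?

A: From B3LYP-D3(BJ)/def2-SVP to PBE0-D3(BJ)/def2-TZVP//B3LYP-D3(BJ)/def2-SVP the barrier, counted from the reactant at its lowest located minimum, rises by 1.7 kcal/mol; both barriers are in electronic energy in the gas phase.

B: And the three that remain?

A: Here, from B3LYP-D3(BJ)/def2-SVP to ωB97X-D/6-311+G(d,p)//B3LYP-D3(BJ)/def2-SVP the barrier, counted from the reactant at its lowest located minimum, rises by 3.7 kcal/mol; both barriers are in electronic energy in the gas phase. Next, from B3LYP-D3(BJ)/def2-SVP to ωB97X-D/def2-SVP//B3LYP-D3(BJ)/def2-SVP the barrier, counted from the reactant at its lowest located minimum, rises by 3.3 kcal/mol; both barriers are in electronic energy in the gas phase. Then, from B3LYP-D3(BJ)/def2-SVP to ωB97X-D/def2-TZVP//B3LYP-D3(BJ)/def2-SVP the barrier, counted from the reactant at its lowest located minimum, rises by 4.5 kcal/mol; both barriers are in electronic energy in the gas phase.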